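In `C/[N+:1]([CH2-:6])=[CH:9]/C#N.C[C:8]#[CH:3]>>C[N:1]1[CH2:6][CH:3]=[C:8](C)[C@@H:9]1C#N` two bonds have to be made, C9-C8 and C6-C3, and no bond has to be broken outright. The partner that carries the nitrogen is `[CH2-:6]/[N+:1](C)=[CH:9]\C#N`, an azomethine ylide: N1 holds a methyl group and a formal positive charge, C6 is a methylene end with a formal negative charge, and C9 stands in a double bond to N1 and bears the cyano group and one hydrogen. The other partner is `[CH:3]#[C:8]C`, propyne, whose triple bond links C3, the terminal carbon with its hydrogen, to C8, the carbon that bears the methyl group. The two new bonds tie the ends of the three-atom unit C6, N1, C9 to the two ends of the alkyne: the methylene carbon C6 goes to the terminal carbon C3, and the cyano-bearing carbon C9 goes to the methyl-bearing carbon C8. The product `C[C:8]1=[CH:3][CH2:6][N:1](C)[C@H:9]1C#N` is a five-membered ring of one nitrogen and four carbons. As drawn, C8-C3 drops from a triple to a double bond, and this double bond lies in the ring, with C8 keeping its methyl group and C3 its hydrogen. The alkyne is unsymmetrical, and the drawn product places its methyl group on the ring carbon next to the cyano-bearing carbon. N1 ends with three single bonds, to the methyl group, to C6 and to C9, and the product carries no formal charge. C9 holds the cyano group, one hydrogen, N1 and C8, and it is the one stereocentre of the product as drawn. No bond of the cyano group changes. What remains is the height of the barrier to this step. No structure was relaxed in a solvent: each number there rests on single points at the gas-phase geometries and is set against the gas phase; energies are electronic, at B3LYP-D3(BJ)/def2-SVP, the barrier counted from the complex of the two partners; 0.5 kcal/mol or less counts as about the same. The calculation finds a barrier of 8.1 kcal/mol in the gas phase. For acetonitrile, the conductor-like model raises the barrier by 1.2 kcal/mol; SMD raises it by 1.5 kcal/mol. For toluene, the conductor-like model raises the barrier by 0.6 kcal/mol; SMD raises it by 0.8 kcal/mol. Of the two solvents in the conductor-like model, acetonitrile gives the higher barrier, by 0.6 kcal/mol. The charges are IAO charges. The labelled atoms are, as drawn, N1, C6 and C9 of the ylide and C3 and C8 of propyne, and at them C9-C8 and C6-C3 form while C8-C3 drops to a double bond. Signs aside, the labelled atoms bear 0.14 e less charge at the transition state than at the reactant end of the path. Of every 100 steps computed alike whose labelled atoms bear over 0.10 e less charge, signs aside, at the transition state, acetonitrile in the conductor-like model lowers the barrier in 31, leaves it about the same in 37 and raises it in 32: this step is one of the 32 with the higher barrier; in SMD acetonitrile raises this step's barrier.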